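In `c1ccc([N+:5](=[CH2:2])[O-:8])cc1.C1CC[C:6](=[S:1])C1>>c1ccc([N:5]2[CH2:2][S:1][C:6]3(CCCC3)[O:8]2)cc1`, a phenyl ring sits on N5, the atom between the reacting atoms C2 and O8; C2 carries two hydrogens as a methylene end, and C6 of the other reactant is a member of a carbocycle of five atoms.

As drawn, from left to right, this step is a 1,3-dipolar cycloaddition of a nitrone to a thiocarbonyl group.

One reactant, `[CH2:2]=[N+:5]([O-:8])c1ccccc1`, is the nitrone: N5 bears a formal positive charge and is doubly bonded to C2 and singly bonded to O8, which bears a formal negative charge. The other reactant, `[S:1]=[C:6]1CCCC1`, is cyclopentanethione, with S1 doubly bonded to C6 and no formal charge on either atom. Besides S1, C6 has two methylene neighbours in its ring, while S1 is a terminal atom with no further substituent. The product, `c1ccc([N:5]2[CH2:2][S:1][C:6]3(CCCC3)[O:8]2)cc1`, is a neutral molecule with a new ring of five atoms, made up of N5, C2, S1, C6 and O8 in that sequence. Two bonds form: C2-S1 joins the methylene carbon to sulfur, and O8-C6 joins the nitrone oxygen to the former thiocarbonyl carbon. C2-N5 drops to a single bond, and S1-C6 drops to a single bond. The formal charges on N5 and O8 are gone on the product side. C6 carries one oxygen, one sulfur and its two methylene neighbours, and it bears no hydrogen. This atom belongs to both the new ring and the carbocycle, which makes it a spiro centre of the product.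

Both levels are run on one set of geometries, from B3LYP-D3(BJ)/def2-SVP; a reaction energy is the difference between the separate, relaxed molecules of the two sides; electronic energies in the gas phase are used throughout. At B3LYP-D3(BJ)/def2-SVP this step's reaction energy is -30.9 kcal/mol; at B3LYP-D3(BJ)/def2-TZVP it is -24.3 kcal/mol: a shift of +6.6 kcal/mol. In this class, with 48 steps counted, the shift has its median at +5.4 kcal/mol; +4.3 kcal/mol to +6.8 kcal/mol holds eight of ten; among those counted, this step lies inside that span. Given a further step of the class, its reaction energy at B3LYP-D3(BJ)/def2-SVP plus 5.4 kcal/mol stands for the one at B3LYP-D3(BJ)/def2-TZVP, give or take 1.4 kcal/mol (how far that span reaches from its median); the margin tells how well the one level can stand in for the other in this class, not how accurate either is. For this step the rule yields -30.9 kcal/mol plus 5.4 kcal/mol, that is -25.5 kcal/mol; at B3LYP-D3(BJ)/def2-TZVP the calculation gives -24.3 kcal/mol, 1.2 kcal/mol away, inside the margin; taken over unchanged, the value at B3LYP-D3(BJ)/def2-SVP would lie 6.6 kcal/mol from the one at B3LYP-D3(BJ)/def2-TZVP.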